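Before any numbers, look at what sits on the reacting atoms. The alkene is `CCOC(=O)[CH:2]=[C:9](C)C`: C2 carries one hydrogen and the ethyl ester group, and C9, the other alkene carbon, carries two methyl groups and no hydrogen. The partner is `[CH2:4]=[NH+:7][CH2-:8]`, the parent azomethine ylide, three atoms in a row with nothing on them but hydrogens: C4 and C8 are plain methylene ends, and N7 between them holds one hydrogen and the positive charge, with the negative charge drawn on C8.

The reaction as drawn is `[CH2:4]=[NH+:7][CH2-:8].CCOC(=O)[CH:2]=[C:9](C)C>>CCOC(=O)[C@@H:2]1[CH2:4][NH:7][CH2:8][C:9]1(C)C`. Two bonds form, C4-C2 and C8-C9, and a five-membered ring closes around N7. C4-N7 drops to a single bond, and C2-C9 drops to a single bond. In the ring the ester stands on C2 and the two methyl groups stand on C9, right beside it.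

Nothing in the connectivity separates the two paths taken here. Both form the same two bonds and both lead to `CCOC(=O)[C@@H:2]1[CH2:4][NH:7][CH2:8][C:9]1(C)C`. They differ by name: the endo path has the ethoxycarbonyl group on the alkene pointing to the side of the dipole's middle atom, and the exo path has it pointing away. On both, the reacting atoms form a ring of five atoms at the transition state and the ester is s-cis, its carbonyl oxygen on the same side of its bond to C2 as the double bond C2-C9.

How would a forecaster working from the structures alone sort the two? The forecaster reasoned that the two methyl groups would sit in the same place on both approaches, and that they would not tell endo from exo. The forecaster reasoned that the ester alone would tell them apart. The forecaster pictured the exo ester with only a weak contact to the ylide hydrogens. The forecaster pictured the carbonyl oxygen of the endo ester carried over the ylide and close to the positively charged nitrogen-hydrogen unit. The forecaster argued that this contact and the ester's pi system lying over the charges should outweigh the small penalty of stacking the ester above the ylide. The forecaster expected that the endo path would have the lower barrier, and it guessed a size for the gap.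

The level is ωB97M-V/def2-TZVP//B3LYP-D3(BJ)/def2-SVP in the gas phase, the energies are given in electronic energy and a barrier is counted from the separated molecules, unless something else is named. On the order of the two barriers, the blind forecast that the endo path would have the lower barrier holds: the barrier in electronic energy above the separated molecules at ωB97M-V/def2-TZVP//B3LYP-D3(BJ)/def2-SVP in the gas phase on the endo path, -4.4 kcal/mol, is lower than that on the exo path, -2.5 kcal/mol. The blind forecast of 2.0 kcal/mol for the gap by which the endo path would lie below the other, both barriers taken in electronic energy above the separated molecules at ωB97M-V/def2-TZVP//B3LYP-D3(BJ)/def2-SVP in the gas phase, came out 0.1 kcal/mol too large, which counts as a hit.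

Between the two computed paths, the barrier in electronic energy above the separated molecules at ωB97M-V/def2-TZVP//B3LYP-D3(BJ)/def2-SVP in the gas phase of the exo path lies 1.9 kcal/mol above that of the endo path. The endo path is favoured over the exo path, of the paths computed.

Now the structures behind those barriers. For the reading of these structures, bond orders are Wiberg bond orders in the IAO basis and charges are IAO charges, at B3LYP-D3(BJ)/def2-SVP. The distances to look at are the two new bonds. On the endo path, C8-C9 at the endo transition state, 2.44 Å, is shorter than C4-C2, 2.70 Å. On the exo path, C8-C9 at the exo transition state, 2.43 Å, is shorter than C4-C2, 2.72 Å. As for the place of the saddle point along the path, the transition state is early in both paths. Laid next to each other, the two paths are about the same in the C4-C2 distance, the C8-C9 distance, the charge on C4, the charge on C8, the charge on C2 and the charge on C9, all at the transition state.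

Both paths end in `CCOC(=O)[C@@H]1CNCC1(C)C`, and the reaction energy in electronic energy between the separate, relaxed molecules of the two sides at ωB97M-V/def2-TZVP//B3LYP-D3(BJ)/def2-SVP in the gas phase on the endo path, -70.6 kcal/mol, and that on the exo path, -70.7 kcal/mol, are about the same.

A further pair of barriers belongs here, and the barrier in electronic energy above the separated molecules at B3LYP-D3(BJ)/def2-SVP in the gas phase on the exo path, -5.2 kcal/mol, is higher than that on the endo path, -7.5 kcal/mol.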